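A: Two bonds matter in `c1n(Sc2c([N+](=O)[O-])cccc2)c2[n:9]cnc(c2n1)S.c1(ccc(cc1)F)[CH2:1][Br:2]>>c1c(ccc(c1)F)[CH2:1][n+:9]1c2n(Sc3c(cccc3)[N+]([O-])=O)cnc2c(nc1)S.[Br-:2]`: N9-C1 forms and C1-Br2 breaks.

B: What happens here is an SN2 attack on an alkyl halide by the ring nitrogen of a pyridine-type heteroarene. What sits on and next to the reacting atoms?

A: The substrate is a fused pair of rings, one six-membered and one five-membered. The six-membered ring holds two nitrogens. N9 is one of them, and its neighbours are a ring carbon bearing hydrogen and a fusion carbon. That fusion carbon is bonded to a nitrogen that carries a sulfur atom, and this sulfur leads to a benzene ring with a nitro group on the adjacent carbon. C1 is a methylene carbon bonded to Br2 and to a benzene ring with fluorine in the para position.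

B: Do the nitro group or the fluorine stand on a reacting atom?

A: Neither does. Both sulfur atoms keep their bonds on the two sides of the arrow. In the product, N9 bears a formal positive charge and Br2 is bromide.

B: How do N9, C1 and Br2 line up at the saddle point?

A: The computed structure shows an angle N9-C1-Br2 of 164° at the saddle point.

B: And the two bonds? What is the length of the breaking bond in the reactant?

A: The reactant side shows C1-Br2 at 1.97 Å in the path's first minimum. The saddle point shows lengths of 1.94 Å for N9-C1 and 2.66 Å for C1-Br2 in the transition structure. The product side shows N9-C1 measuring 1.49 Å at the end of the path.

B: What do the bond orders say?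

A: GFN2-xTB supplied charges and Wiberg bond orders. The saddle point carries an N9-C1 bond order of 0.36 in the transition structure and a C1-Br2 bond order of 0.41.

B: Which partner supplies the electrons there?

A: The substrate has given up charge at the transition state, and the fluorobenzyl bromide has taken up charge at the saddle point.

B: How high is the barrier?

A: Behind geometries and energies stands OrbMol v2, a neural network potential. For the height, the zero is the partners' complex, with gas-phase electronic energy, where nothing else is named.

B: And the value?

A: The computation gives a 32.4 kcal/mol barrier. The barrier rests on one starting conformer. The potential approximates ωB97M-V/def2-TZVPD.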